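Groups at the reacting atoms first, as drawn, in `Brc1ccc([CH2:8][OH:6])cc1` and `[CH2:5]=[O:4]`. C8 is a benzylic carbon: it sits directly on a benzene ring, and that ring carries a bromine para to C8. Besides the ring, C8 bears the hydroxyl oxygen O6, the named hydrogen H8 and one further hydrogen, which has no label and stays on C8 through the step. O6 is bonded to C8 and H6 and to nothing else. In the other molecule, formaldehyde, C5 bears two unnamed hydrogens and a double bond to O4, and O4 bears no further group. The alcohol therefore has an aryl group on its reacting carbon and a bromine at the far end of that ring, while the carbonyl partner has hydrogens alone on its carbon. The right-hand side of the step is `Brc1ccc([CH:8]=[O:6])cc1` and `[OH:4][CH3:5]`, an aldehyde and methanol.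

The step drawn here, read from left to right, is an uncatalysed transfer of two hydrogens from an alcohol to a carbonyl group.

Now the bookkeeping, atom by atom. Two bonds form and two break, and each of the two moving hydrogens has one of each. H8 starts on carbon and ends on carbon: H8-C8 breaks and H8-C5 forms. H6 starts on oxygen and ends on oxygen: O6-H6 breaks and H6-O4 forms. The two heavy-atom bonds stay in place and change in order. C8-O6 rises to a double bond, which is the carbonyl group of the aldehyde. C5-O4 drops to a single bond, which is the carbon-oxygen bond of methanol. The ring, the bromine and the unnamed hydrogens stand on no list of changing bonds. Note for later: both sides of the arrow hold one alcohol and one carbonyl compound, and the two roles have swapped between the aryl-bearing carbon and the carbon from formaldehyde. The question to carry along the path: how far have the four forming and breaking bonds come at the saddle point, and where does that put this step among its class?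

Counted from the complex of the two partners, the energies are electronic, at B3LYP-D3(BJ)/def2-SVP in the gas phase; how far a bond has come is measured by the share made of its change in Wiberg bond order from end to end of the path. The step has a barrier of 25.8 kcal/mol and a reaction energy of -10.1 kcal/mol. At the saddle point H8-C5 measures 1.34 Å (bond order 0.47), H6-O4 measures 1.25 Å (bond order 0.38), H8-C8 measures 1.36 Å (bond order 0.46) and O6-H6 measures 1.14 Å (bond order 0.49). The 125 steps of its class, computed alike, have a median of 51% for how far the four forming and breaking bonds have come at the saddle point, and eight of ten lie between 48% and 53%; here it is 47% on the mean: this step lies at the lower edge of that span, within a point of its end. These steps split at their median reaction energy, +6.0 kcal/mol: the less uphill half has its saddle points at a median of 50%, the other half at 52%: in this class the bonds have come less far at the saddle points of the less uphill steps; this step is of the less uphill half. Three classes computed alike, in the order of their median reaction energies, each with that median and with the median of how far the bonds have come at its saddle points: a 1,3-dipolar cycloaddition of a nitrile ylide to an imine, 34 steps: -56.4 kcal/mol, 26%; a four-electron ring opening of a 2H-oxete, 224 steps: -27.5 kcal/mol, 48%; this step's class, 125 steps: +6.0 kcal/mol, 51%. A next step of this step's class has 3 points to allow for around the class's median: eight of ten or more of its steps keep within that; less far the less uphill that next step is.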